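Begin with the ring of atoms in which the bonds change, four of them at the saddle point, and with the reaction as drawn: `C[C:1](C)=[CH2:7].O=[C:2]1CC[CH2:4]1>>C[C:1]1(C)[CH2:7][C:2](=O)CC[CH2:4]1`. The steps classed with this one are steps that start from two molecules, taken from a public data set and computed anew; they share one pattern of bonds with it: two carbon-carbon bonds form, a carbon-carbon bond breaks and a carbon-carbon double bond becomes a single bond. Of a structure only the changing bonds, and which of them have an atom in common, decide on membership; 10 non-hydrogen atoms is the largest member's size.

What are the two molecules? One is isobutene: C1 carries two methyl groups and a double bond to C7, a terminal methylene carbon with two hydrogens. The other is cyclobutanone, a ring of four carbons. C2 is its carbonyl carbon, with a double bond to oxygen, and C4 is a methylene carbon bonded to C2; the other two ring atoms are methylene groups that link C4 round to C2. Which atoms make up the reacting ring, then? C1, C7, C2 and C4. What changes between them? C4-C2 breaks, and that opens the ring of the ketone. C1-C4 forms, C7-C2 forms, and C1-C7 drops to a single bond. What do you get? A new ring of six carbons, a cyclohexanone. C1 now bears its two methyl groups and single bonds to C7 and C4, C7 is a methylene carbon between C1 and the carbonyl carbon C2, and C4 is a methylene carbon bonded to C1.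

In this class two molecules meet at the saddle point; level, geometries and harmonic frequencies: B3LYP-D3(BJ)/def2-SVP, gas phase; both barriers count from the separated molecules. The energy that vibrations keep at absolute zero, the zero-point energy, differs between starting point and saddle point: that difference is added to the electronic barrier. This step's barrier is 48.5 kcal/mol in electronic energy and 49.9 kcal/mol with zero-point energy: a correction of +1.4 kcal/mol. 186 steps counted for the class: a median correction of +0.9 kcal/mol, four in five between +0.1 kcal/mol and +1.5 kcal/mol; this step's correction lies inside that range. Adding 0.9 kcal/mol to the electronic barrier of each of these steps gave the one with zero-point energy to within 0.8 kcal/mol in at least four cases in five: the margin to keep. Here: 48.5 kcal/mol plus 0.9 kcal/mol makes 49.4 kcal/mol, against 49.9 kcal/mol computed: 0.5 kcal/mol apart, inside the margin.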